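`CC/[N:6]=[N+:4](/C)[O-:9].CC(=O)[C:8]#[CH:2]`

The forecaster thought of a dipole and a triple bond on seeing these two structures, and it reasoned that O9, N4 and N6 would carry an allyl-type system of four electrons while the alkyne would supply the two-electron partner. Let us write down what is on the board. Partner A is `CC/[N:6]=[N+:4](/C)[O-:9]`, which bears N4, N6 and O9, and partner B is `[CH:2]#[C:8]C(C)=O`, which bears C2 and C8. In partner A, N4 carries a methyl group and a formal positive charge, N6 carries an ethyl group and is doubly bonded to N4, and O9 carries a formal negative charge. In partner B, C2 is the terminal alkyne carbon with its hydrogen, and C8 bears the acetyl group. Drawing the product, we join N6 to C2 and O9 to C8, and a ring of five atoms closes: N6, N4, O9, C8 and C2. Those are the two new bonds, and N6-N4 drops to a single bond. The triple bond between C2 and C8 is drawn as a ring double bond in the product.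

Now let us follow the forecast through its questions. The forecaster reasoned that this dipole would be a sluggish one, since its nitrogen-nitrogen double bond should be strong and the negative charge on oxygen should be tied up in a polar, delocalised arrangement. It expected disrupting that unit to cost more than for a typical nitrone, and it concluded that the barrier should sit clearly above the common nitrone cases.

The forecaster then turned to the two new bonds. It reasoned that the acetyl group on C8 would make the terminal carbon C2 the electron-poor site, and that the nitrogen end should engage C2 readily. O9 would have to reach the substituted carbon C8. The forecaster concluded that the nitrogen-carbon distance should be the shorter of the two and that the oxygen-carbon distance should be the longer. It judged that the loss of the triple bond and of the dipole would be balanced by the two new sigma bonds. The forecaster concluded that the transition state should be central.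

Now we turn to the calculation, and we begin with the height of the climb. What follows is electronic energy at ωB97M-V/def2-TZVP on geometries from B3LYP-D3(BJ)/def2-SVP in the gas phase wherever nothing else is named, with each barrier counted from the separated molecules. We trace the route from the separated partners to the ring, and the path runs in one stage. Keeping the structures of the saddle point and of the minima on both sides as B3LYP-D3(BJ)/def2-SVP gave them, the barrier in electronic energy above the separated molecules in the gas phase is 16.7 kcal/mol at B3LYP-D3(BJ)/def2-SVP, 22.6 kcal/mol at B3LYP/6-31G(d), 19.1 kcal/mol at M06-2X/6-31G(d), 18.9 kcal/mol at PBE0-D3(BJ)/def2-TZVP and 22.6 kcal/mol at ωB97M-V/def2-TZVP. The blind forecast of 27.0 kcal/mol for the barrier in electronic energy above the separated molecules at ωB97M-V/def2-TZVP//B3LYP-D3(BJ)/def2-SVP in the gas phase lies 4.4 kcal/mol over the calculated value.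

At the other end of the step, the calculation places a reaction energy of -38.1 kcal/mol in electronic energy between the separate, relaxed molecules of the two sides at ωB97M-V/def2-TZVP//B3LYP-D3(BJ)/def2-SVP in the gas phase. What about a surrounding medium? Going from the gas phase to a conductor-like polarizable continuum model of toluene at B3LYP-D3(BJ)/def2-SVP, in electronic energy, raises the barrier, counted from the separated molecules, by 1.7 kcal/mol. Going from the gas phase to a conductor-like polarizable continuum model of acetonitrile at B3LYP-D3(BJ)/def2-SVP, in electronic energy, raises the barrier, counted from the separated molecules, by 3.0 kcal/mol.

Let us go to the saddle point and measure the two new bonds, one at a time. On the nitrogen side, the optimised structure has N6-C2 at 1.89 Å at the transition state. The forecast of 2.12 Å for N6-C2 is 0.23 Å longer than the calculated value. The oxygen side shows O9-C8 at 2.19 Å. The forecast of 2.30 Å for O9-C8 is 0.11 Å longer than the calculated value and counts as a hit. Against those two distances stand N6-C2 at 1.41 Å at the product end of the path and O9-C8 at 1.38 Å.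

Let us now pull the two partners apart at that geometry and ask what each has paid. The electronic distortion energy of partner A at B3LYP-D3(BJ)/def2-SVP in the gas phase, 24.1 kcal/mol, is larger than that of partner B, 10.7 kcal/mol. We can write the whole account on the board: the 24.1 kcal/mol of electronic energy to distort partner A, the 10.7 kcal/mol of electronic energy to distort partner B and the electronic interaction energy of -18.1 kcal/mol between them add up to the barrier of 16.7 kcal/mol in electronic energy above the separated molecules at B3LYP-D3(BJ)/def2-SVP in the gas phase.

Next we want a measure of the electrons: charges are IAO charges and bond orders are Wiberg bond orders in the IAO basis, at B3LYP-D3(BJ)/def2-SVP. On the nitrogen we set -0.26 e on N6 at the reactant end of the path beside -0.20 e on N6 at the transition state. On the oxygen we set -0.49 e on O9 at the reactant end of the path beside -0.39 e on O9 at the transition state. Counting by molecule, partner A has given up 0.04 e of charge at the transition state, and partner B has taken up 0.04 e of charge at the transition state.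

That leaves the bonds themselves. The two new ones stand at N6-C2 with a bond order of 0.50 at the transition state and O9-C8 with a bond order of 0.30. The bonds inherited from the partners come in as C2-C8 with a bond order of 2.35, N6-N4 with a bond order of 1.28 and N4-O9 with a bond order of 1.29. Measured along the whole step, N6-C2 has made 46% of its change in bond order, and O9-C8 has made 29% of its change in bond order. The two forming bonds have made 37% of their change in bond order on average. The blind forecast that the transition state would be central does not hold: this is an early transition state.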